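The diene `[CH2:8]=[CH:6][C:7](=[CH2:9])F` carries a fluorine on its inner carbon C7, while its two ends, C8 and C9, are unsubstituted methylene carbons. The alkene `[CH2:1]=[C:4](C)[N+](=O)[O-]` bears both a methyl group and a nitro group on C4, and its other carbon, C1, is again a plain methylene end. In the product `C[C@@:4]1([N+](=O)[O-])[CH2:1][CH2:8][CH:6]=[C:7](F)[CH2:9]1` the bonds C8-C1 and C9-C4 are new bonds that close a ring of six carbons. C6-C7 rises to a double bond, while C6-C8, C7-C9 and C1-C4 drop to single bonds, and C4 becomes a carbon with four carbon or nitrogen neighbours and no hydrogen. At the saddle point the reacting atoms form a ring of six atoms, in the endo arrangement.

From the structures alone, the forecaster reasoned that the nitro group pulls electron density out of the alkene, so that the diene should act as the giving partner. It thought that the fluorine on C7 should change the rate only mildly. The nitro group was expected to bring the barrier down against an unsubstituted pair, while the fully substituted centre growing at C4 and the turning of the diene into its cis shape should keep it from going further down. For the reaction energy the forecaster argued that two pi bonds traded for two sigma bonds should release much energy. It expected the lost conjugation of the nitro group and the loaded carbon C4 to take back a part of that gain.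

A convention is needed for what comes next: what follows is electronic energy at ωB97M-V/def2-TZVP on geometries from B3LYP-D3(BJ)/def2-SVP in the gas phase wherever nothing else is named, with each barrier counted from the separated molecules. For this saddle point the calculation gives a barrier in electronic energy above the separated molecules at ωB97M-V/def2-TZVP//B3LYP-D3(BJ)/def2-SVP in the gas phase that comes to 19.4 kcal/mol. On the height of the climb, the blind forecast of 17.0 kcal/mol for the barrier in electronic energy above the separated molecules at ωB97M-V/def2-TZVP//B3LYP-D3(BJ)/def2-SVP in the gas phase lies 2.4 kcal/mol under the calculated value. The blind forecast of -37.0 kcal/mol for the reaction energy in electronic energy between the separate, relaxed molecules of the two sides at ωB97M-V/def2-TZVP//B3LYP-D3(BJ)/def2-SVP in the gas phase lies 12.4 kcal/mol over the calculated value.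

The same saddle point can be quoted in other kinds of energy. As the next kind, going from electronic energy to electronic energy with zero-point energy at B3LYP-D3(BJ)/def2-SVP in the gas phase raises the barrier, counted from the separated molecules, by 1.6 kcal/mol. The enthalpy of activation is the enthalpy of the transition state minus that of the starting point, that is, the electronic difference with zero-point and thermal terms added on both sides. For this step, going from electronic energy to enthalpy at B3LYP-D3(BJ)/def2-SVP in the gas phase moves the barrier, counted from the separated molecules, by 0.8 kcal/mol, which counts as about the same. With the free energy and a choice of standard state, the same climb appears as a barrier in free energy (harmonic, 1 M) above the separated molecules at ωB97M-V/def2-TZVP//B3LYP-D3(BJ)/def2-SVP in the gas phase that comes to 32.7 kcal/mol. Treating the low modes after Grimme leads to a barrier in free energy (low modes after Grimme, 1 M) above the separated molecules at ωB97M-V/def2-TZVP//B3LYP-D3(BJ)/def2-SVP in the gas phase that comes to 32.8 kcal/mol.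

The remaining choice is the starting point of the count. The two partners form a complex on their way to the saddle point, and from it the calculation finds a barrier in electronic energy above the complex of the two partners at ωB97M-V/def2-TZVP//B3LYP-D3(BJ)/def2-SVP in the gas phase that comes to 20.5 kcal/mol.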